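Which bonds change in the step `C[C@@H:5]([CH3:6])[Se@@:9](c1ccc(F)cc1)=[O:1]>>C[CH:5]=[CH2:6].Fc1ccc([Se:9][OH:1])cc1`, and what do two kinds of calculation give for its barrier? The step drawn here, read from left to right, is a selenoxide syn elimination.

The bonds to be made and broken are these: H6-O1 forms, H6-C6 breaks and C5-Se9 breaks, and C6-C5 rises to a double bond while Se9-O1 drops to a single bond. That makes one bond formed and two broken, with a single molecule on the left and two on the right.

The reactant `CC(C)[Se@](=O)c1ccc(F)cc1` is neutral, and no formal charge is drawn on any atom. Its centre is Se9, which carries three groups: O1, drawn with a double bond; C5 of an isopropyl group; and a para-fluorophenyl ring, attached through the ring carbon opposite the fluorine. The selenium is drawn with a defined configuration. C5 is a methine carbon that bears Se9, one hydrogen, C6 and a methyl group, and this methyl group has no bond among those that change. C6 is the other methyl carbon of the isopropyl group, with three hydrogens, and H6 is one of them. The carbon-fluorine bond and the bonds of the aromatic ring stay as drawn.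

The products are two molecules. In `[CH2:6]=[CH:5]C`, which is propene, the new double bond joins C5 and C6: C5 now bears the methyl group and one hydrogen, and C6 bears two hydrogens. In `[OH:1][Se:9]c1ccc(F)cc1`, a selenenic acid, Se9 now bears O1 and the para-fluorophenyl ring, and O1 bears the former H6.

The geometries come from B3LYP-D3(BJ)/def2-SVP; the barriers, electronic energies in the gas phase, count from the reactant at its lowest located minimum. +7.9 kcal/mol: by so much this step's barrier moves from B3LYP-D3(BJ)/def2-SVP, 17.9 kcal/mol, to ωB97M-V/def2-TZVP, 25.8 kcal/mol. Eight of ten of the 35 steps of its class computed alike show a move between +6.2 kcal/mol and +8.5 kcal/mol, with a median of +7.7 kcal/mol: this step lies inside that span. What to allow for on a next step of this class computed alike: 1.5 kcal/mol around the barrier at B3LYP-D3(BJ)/def2-SVP with the class's median added, as in eight of ten or more of these steps. On this step itself 17.9 kcal/mol with the median added gives 25.6 kcal/mol, 0.2 kcal/mol from the 25.8 kcal/mol at ωB97M-V/def2-TZVP: within that allowance; without the median added the miss is 7.9 kcal/mol; this step is itself among the 35 steps counted.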